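`C[Si](C)(C)[C@@H:7]1[C:8](=O)[CH:4]=[C:6]1C(F)(F)F>>C[Si](C)(C)/[CH:7]=[C:6](\C(F)(F)F)[CH:4]=[C:8]=O`

`O=[C:8]1[CH:4]=[C:6](C(F)(F)F)[C@@H:7]1c1ccncc1>>O=[C:8]=[CH:4]/[C:6](C(F)(F)F)=[CH:7]/c1ccncc1`

Read from left to right, both reactions drawn here are of one class: each is an electrocyclic ring opening of a cyclobutenone to a vinylketene.

The single change between the two structures is the group on C7: trimethylsilyl in the trimethylsilyl member, 4-pyridyl in the 4-pyridyl member. Every other atom of the two drawings is identical. Each reactant is a four-membered carbon ring holding a ketone and one ring double bond. Going round the ring: C8 is the carbonyl carbon, bonded to C4 and C7; C4 carries one hydrogen and is double-bonded to C6; C6 bears a trifluoromethyl group and is bonded to C7; C7 is the saturated ring carbon, a stereocentre with one hydrogen and the varied group, and it closes the ring to C8. In the trimethylsilyl member, silicon sits directly on C7 and carries three methyl groups. In the 4-pyridyl member, C7 holds the pyridine ring through the carbon opposite the ring nitrogen. The changed group stands directly on a reacting atom: C7, one end of the bond that breaks.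

The bookkeeping is the same for both members. C8-C7 breaks, the ring opens, and no new bond forms between atoms that were apart. C8-C4 rises to a double bond, C6-C7 rises to a double bond, and C4-C6 drops to a single bond. Both products are open chains. C8 ends up as the ketene carbon, double-bonded to its oxygen and to C4. C6 keeps its trifluoromethyl group, and the varied group stays on C7, now an alkene carbon.

One set of geometries, from B3LYP-D3(BJ)/def2-SVP, serves both levels; for either member a barrier is the height above the reactant at its lowest located minimum; gaps of 1.0 kcal/mol or less are left uncalled; the barriers are given in electronic energy, in the gas phase.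

The barriers at B3LYP/def2-SVP are 25.6 kcal/mol for the trimethylsilyl member and 19.9 kcal/mol for the 4-pyridyl member; between the two lies a gap of 5.7 kcal/mol, the 4-pyridyl member being the lower.

At B3LYP-D3(BJ)/def2-SVP the barrier is 25.5 kcal/mol for the trimethylsilyl member and 19.7 kcal/mol for the 4-pyridyl member: the two lie 5.8 kcal/mol apart, and the 4-pyridyl member has the lower barrier.

Set against B3LYP/def2-SVP, B3LYP-D3(BJ)/def2-SVP moves the trimethylsilyl member's barrier by -0.1 kcal/mol and the 4-pyridyl member's by -0.2 kcal/mol; the 4-pyridyl member's barrier less the trimethylsilyl member's makes a gap of -5.7 kcal/mol before the change and of -5.8 kcal/mol after, a move of 0.1 kcal/mol.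

Among 350 counted pairs that 307 reactions of the class form, by size, the median move is 0.6 kcal/mol for a barrier and 0.3 kcal/mol for a gap, and eight gaps of ten move by 0.7 kcal/mol or less; of the 221 pairs whose gap is called at B3LYP/def2-SVP, the order at B3LYP-D3(BJ)/def2-SVP is the same in 211, the reverse in none and too close to call in 10; the count takes in this pair too.

Should a further pair of this class come up, the estimate of the gap at B3LYP-D3(BJ)/def2-SVP is the gap at B3LYP/def2-SVP, to within 0.7 kcal/mol in eight cases of ten; a single barrier is another matter: its median move, 0.6 kcal/mol, is at least twice the gap's, 0.3 kcal/mol; how true either level is lies outside these numbers.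

For this pair the gap's move is 0.1 kcal/mol: within the 0.7 kcal/mol that covers eight cases of ten; the 4-pyridyl member has the lower barrier at B3LYP/def2-SVP and at B3LYP-D3(BJ)/def2-SVP alike: the order holds.

How often such an estimate holds was counted on some computed cases of the class; for further cases it may hold less often.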